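Notes to self on what "the barrier" means for this step. The reaction is `Cl[C:1]#[N+:3][O-:9].CC(=O)[C:6]1=[CH:8]CCCC1>>CC(=O)[C@:6]12CCCC[C@H:8]1[O:9][N:3]=[C:1]2Cl`. Start from the drawing. The dipole `[O-:9][N+:3]#[C:1]Cl` carries a chlorine on C1, then N3 with a formal plus and O9 with a formal minus. The alkene partner `CC(=O)[C:6]1=[CH:8]CCCC1` is a six-membered ring whose double bond runs from C6 to C8. C6 bears the acetyl group, C8 bears a hydrogen. C1-C6 forms and O9-C8 forms, so a five-membered ring closes and C6 ends up with four carbon neighbours. At the saddle point the reacting atoms make a ring of five atoms, with the acetyl carbonyl group s-trans to the reacting C6-C8 double bond.

From the structures the forecaster reasoned that two new sigma bonds would be paid for by two pi bonds, so the step should release a good deal of energy. It reasoned that the quaternary centre at C6 and the ring fusion should take some of that release away. For the barrier, the forecaster thought that the acetyl group and the chlorine should leave the pair without a strong polarisation either way. The forecaster argued that bonding the dipole carbon to the acetyl-bearing carbon should add to the cost, and that the enone conjugation would have to be given up on the way.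

Convention before anything else: barriers are counted from the separated molecules; unless something else is named they are given in electronic energy, in the gas phase, at ωB97M-V/def2-TZVP//B3LYP-D3(BJ)/def2-SVP. With that zero, the saddle point stands for an 8.3 kcal/mol barrier in electronic energy above the separated molecules at ωB97M-V/def2-TZVP//B3LYP-D3(BJ)/def2-SVP in the gas phase. About this height, the blind forecast of 16.0 kcal/mol for the barrier in electronic energy above the separated molecules at ωB97M-V/def2-TZVP//B3LYP-D3(BJ)/def2-SVP in the gas phase lies 7.7 kcal/mol over the calculated value. The overall energy change comes out as a -57.0 kcal/mol reaction energy in electronic energy between the separate, relaxed molecules of the two sides at ωB97M-V/def2-TZVP//B3LYP-D3(BJ)/def2-SVP in the gas phase. The blind forecast of -40.0 kcal/mol for the reaction energy in electronic energy between the separate, relaxed molecules of the two sides at ωB97M-V/def2-TZVP//B3LYP-D3(BJ)/def2-SVP in the gas phase lies 17.0 kcal/mol over the calculated value.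

Now the kind of energy, one correction at a time. With vibrations at absolute zero, going from electronic energy to electronic energy with zero-point energy at B3LYP-D3(BJ)/def2-SVP in the gas phase moves the barrier, counted from the separated molecules, by 1.0 kcal/mol, which counts as about the same. Next, going from electronic energy to enthalpy at B3LYP-D3(BJ)/def2-SVP in the gas phase moves the barrier, counted from the separated molecules, by 0.0 kcal/mol, which counts as about the same. The free energy is where the number changes: going from electronic energy to free energy (harmonic, 1 atm) at B3LYP-D3(BJ)/def2-SVP in the gas phase raises the barrier, counted from the separated molecules, by 15.1 kcal/mol. Treating the low modes after Grimme, I get a 22.4 kcal/mol barrier in free energy (low modes after Grimme, 1 atm) above the separated molecules at ωB97M-V/def2-TZVP//B3LYP-D3(BJ)/def2-SVP in the gas phase. The standard state of a free energy is the reference concentration or pressure assigned to every species, and for dissolved species the usual choice is one mole per litre. In that standard state the same saddle point means a 20.5 kcal/mol barrier in free energy (low modes after Grimme, 1 M) above the separated molecules at ωB97M-V/def2-TZVP//B3LYP-D3(BJ)/def2-SVP in the gas phase.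

Last, the starting point of the count. The two partners form a complex on the way in, and from there the climb is a 14.6 kcal/mol barrier in electronic energy above the complex of the two partners at ωB97M-V/def2-TZVP//B3LYP-D3(BJ)/def2-SVP in the gas phase. On the geometry level itself, counted from the complex of the two partners the barrier in electronic energy at B3LYP-D3(BJ)/def2-SVP in the gas phase is 8.6 kcal/mol higher than counted from the separated molecules. One caution: in a basis of this size each partner borrows the other's basis functions once the two are close, which lowers the complex and the transition state by a few kcal/mol against the separated molecules (basis-set superposition).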